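A: In `c1cc(ccc1Cn1c2c(cccc2)c(/C=C(/C([c:3]2[cH:2][nH]c3cc(ccc23)F)=O)C#N)c1)Cl.[CH3:5]>>c1cc2n(cc(c2cc1)/C=C(\C#N)C([C:3]1[C@@H:2](Nc2cc(ccc21)F)[CH3:5])=O)Cc1ccc(Cl)cc1`, C2 carries one hydrogen and is bonded to the ring nitrogen. Its neighbour C3 carries the acyl group, whose carbonyl carbon is joined to the cyano-bearing alkene. C5 is the carbon of the methyl radical.

B: Which bonds change?

A: C2-C5 forms, and C3-C2 falls to a single bond. What happens here is an attack of a small carbon radical at a carbon of a five-membered aromatic ring.

B: What would one expect from those structures alone?

A: The forecaster reasoned that the radical on C3 would be very well stabilised by the benzo ring and the carbonyl group. It expected a clearly exothermic step, so the transition state should be early, with a long forming bond.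

B: And what should that do to the barrier?

A: The stabilised radical should lower it, and the lost aromatic ring should raise it. The forecaster judged that the two would largely cancel, with a slight net lowering. Weak dispersion attraction to the large molecule might trim the barrier a little more.

B: How long is the forming bond at the transition state?

A: The transition state shows a C2-C5 length of 2.28 Å at the saddle point. The forecast of 2.33 Å for C2-C5 is 0.05 Å longer than the calculated value.

B: And the ring bond?

A: The optimised structures have C3-C2 at 1.37 Å in the path's first minimum, C3-C2 at 1.40 Å at the saddle and C3-C2 at 1.51 Å at the path's product end.

B: Now the energy. What is the barrier?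

A: Barriers start from the isolated molecules, as gas-phase electronic energy. A neural network potential named OrbMol v2 yielded geometries and energies. The computation yields a barrier of 4.5 kcal/mol. On the height, the blind forecast of 5.5 kcal/mol for the barrier lies 1.0 kcal/mol over the calculated value. The path was traced from one starting conformer.

B: Where does the step come out?

A: The two sides are separated by a reaction energy of -31.0 kcal/mol, between the separated, relaxed molecules of both sides. The potential mimics ωB97M-V with def2-TZVPD. The energy of the separated reactants was raised by four tenths of a kcal/mol, to agree with DFT on steps of this kind.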